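Student: In `CC(=O)O[C:1]1=[CH:6][CH2:9]O[CH2:3]1>>CC(=O)O[c:1]1[cH:6][cH:9]o[cH:3]1.[H][H]`, which bonds have to be made and which broken?

Tutor: H9-H3 is the one new bond; H9-C9 and C3-H3 are lost. As drawn, from left to right, this step is a loss of dihydrogen from a five-membered ring (a 1,4-elimination across the ring). The left side is one molecule, `CC(=O)O[C:1]1=[CH:6][CH2:9]O[CH2:3]1`: a ring that holds one oxygen atom, with C1 double-bonded to C6 and an acetate ester attached to C1 through its oxygen. C9 and C3 are the two ring carbons bonded to that ring oxygen, and each carries two hydrogens: H9 and a second one on C9, H3 and a second one on C3. The right side has two molecules. One is `CC(=O)O[c:1]1[cH:6][cH:9]o[cH:3]1`, a furan with the acetate ester on C1, where C3 and C9 each keep one hydrogen. The other is dihydrogen, `[H][H]`, made of H9 and H3. In the furan, C9-C6 and C1-C3 rise to double bonds, and C6-C1 drops to a single bond.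

One set of geometries, optimised at B3LYP-D3(BJ)/def2-SVP, serves both levels; each reaction energy is taken between the separate, relaxed molecules of the two sides; the comparison is of electronic energies in the gas phase. At B3LYP/def2-SVP this step's reaction energy is 13.3 kcal/mol; at B3LYP-D3(BJ)/def2-SVP it is 14.7 kcal/mol, a shift of +1.4 kcal/mol. For this class (210 counted steps), the median shift is +1.7 kcal/mol, with eight of ten between +1.4 kcal/mol and +2.1 kcal/mol; this step, one of those counted, lies at the lower end of that span. With a further step of this class in hand, the class's rule gives that step's reaction energy at B3LYP-D3(BJ)/def2-SVP as the one at B3LYP/def2-SVP plus 1.7 kcal/mol, allowing 0.4 kcal/mol, as far as that span reaches from the median; the margin tells how well the one level can stand in for the other in this class, not how accurate either is. This step by the rule: 13.3 kcal/mol plus 1.7 kcal/mol comes to 15.0 kcal/mol, against 14.7 kcal/mol at B3LYP-D3(BJ)/def2-SVP, a gap of 0.3 kcal/mol, inside the margin.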